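The reactants are `C/[CH:2]=[CH:3]/N` and `[H]/N=[C:4](/C)[NH2:6]`. In the alkene partner, C2 bears a methyl group and C3 bears an amino group. In the other partner, C4 is doubly bonded to an imine nitrogen and bears a methyl group and the amino nitrogen N6.

Which bonds have to change to give `[H]/N=[C:4](/C)[C@H:2](C)[CH:3](N)[NH2:6]`? C4-C2 forms and N6-C3 forms, while C4-N6 breaks. C3-C2, drawn double in the reactant, drops to a single bond. In the product C3 holds two amino groups, and C4 keeps its imine nitrogen and its methyl group.

What ring do the reacting atoms make? C2, C3, N6 and C4 are each tied to two of the others by a changing bond, so the ring at the transition state has four atoms.

How long are the three forming and breaking bonds there? The calculation gives lengths of 1.64 Å for C4-C2 and 2.09 Å for N6-C3 and 1.58 Å for C4-N6 at the transition state.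

How are the bonds and the charges counted? For all that comes next, the bond orders are of Wiberg's kind, in the IAO basis and the charges are IAO charges, at B3LYP-D3(BJ)/def2-SVP on the data set's geometries.

How strong are the two new bonds at the saddle point? By the calculation, the bond order of C4-C2 at the transition state, 0.79, is larger than that of N6-C3, 0.38. The breaking bond appears as C4-N6 with a bond order of 0.78 at the transition state, and the former double bond as C3-C2 with a bond order of 1.07.

How far has each bond come, as a share of its own change between reactant and product? The calculation finds that C4-C2 has made 81% of its change in bond order, and that N6-C3 has made 38% of its change in bond order. For the breaking bond, C4-N6 has made 33% of its change in bond order.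

Which stands further along, the carbon-carbon bond or the nitrogen-carbon bond across the ring from it? The calculation finds that C4-C2 is further along than N6-C3 at the transition state. Set beside the breaking bond, at the transition state, C4-C2 is further along than C4-N6.

How is charge spread over the two ends of the open nitrogen-carbon contact? The calculation gives a charge of -0.51 e on N6 at the transition state and a charge of 0.10 e on C3.

Does the saddle point look like the reactants or like the product? The calculation finds that on average the three forming and breaking bonds stand at 50% of their change in bond order at the transition state, and the saddle point is central.

Now the energies need a convention: what follows is electronic energy at B3LYP-D3/TZVP in the gas phase wherever nothing else is named, with each barrier counted from the separate reactants, each as the data set optimised it on its own. The energies are the RGD1 data set's own, at B3LYP-D3/TZVP; the set assigned the saddle point to this reaction with a trained classifier and reports no path followed from it at a DFT level; bond orders and charges are ours, at B3LYP-D3(BJ)/def2-SVP on the data set's geometries.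

How high is the climb to this four-membered ring? The calculation gives a barrier of 56.0 kcal/mol in electronic energy at B3LYP-D3/TZVP in the gas phase (above the separate reactants, each as the data set optimised it on its own).

How do the two sides compare? The calculation gives a -8.2 kcal/mol reaction energy in electronic energy at B3LYP-D3/TZVP in the gas phase (between the molecules of the two sides, each as the data set optimised it on its own).

And the way back? The calculation gives a reverse barrier of 64.2 kcal/mol in electronic energy at B3LYP-D3/TZVP in the gas phase (above the product as the data set optimised it on its own).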